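`C/[N:9]=[CH:8]/[CH:6]=[C:2](/c1ccc([N+](=O)[O-])cc1)[O:3][C:1](C)=O`

An acetyl group sits on O3 and a methyl group on N9, and these two atoms stand at the ends of the reaction as drawn: `C/[N:9]=[CH:8]/[CH:6]=[C:2](/c1ccc([N+](=O)[O-])cc1)[O:3][C:1](C)=O>>C[N:9](/[CH:8]=[CH:6]\[C:2](c1ccc([N+](=O)[O-])cc1)=[O:3])[C:1](C)=O`. The step drawn here, read from left to right, is a 1,5-shift of an acyl group from oxygen to nitrogen.

What is the reactant? It is one open chain of five labelled atoms, N9, C8, C6, C2 and O3, with double bonds at N9-C8 and C6-C2 and single bonds at C8-C6 and C2-O3. C8 and C6 each carry one hydrogen. C2 carries an aryl ring with a nitro group in the para position. The formal charges of that nitro group are the only ones in the molecule. O3 links C2 to C1, the carbonyl carbon of the acetyl group. C1 also bears a methyl group and an unlabelled carbonyl oxygen, and it keeps both through the step.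

Which bonds form and break? One of each: N9-C1 forms, and O3-C1 breaks. The acetyl group changes its point of attachment within the same molecule, with no second molecule involved.

What becomes of the chain between N9 and O3? All four of its bonds change order. N9-C8 drops to a single bond. C8-C6 rises to a double bond. C6-C2 drops to a single bond. C2-O3 rises to a double bond.

What is new in the product? N9 is now an amide nitrogen, bearing the acetyl group, its methyl group and C8. O3 is now a ketone oxygen on C2, and a carbon-carbon double bond joins C8 to C6.

Gas phase, electronic energies, barriers from the reactant at its lowest located minimum; the geometries come from B3LYP-D3(BJ)/def2-SVP. This step's barrier reads 7.6 kcal/mol at B3LYP-D3(BJ)/def2-SVP and 10.6 kcal/mol at ωB97M-V/def2-TZVP, a move by +3.0 kcal/mol. Eight of ten of the 96 steps of its class computed alike show a move between +1.2 kcal/mol and +3.1 kcal/mol, with a median of +2.3 kcal/mol: this step lies inside that span. Add the class's median to a barrier at B3LYP-D3(BJ)/def2-SVP: in eight of ten or more of these steps the sum lay within 1.1 kcal/mol of the barrier at ωB97M-V/def2-TZVP; on a next step of the class allow for as much. For this step too the sum came within the allowance: 9.9 kcal/mol, 0.7 kcal/mol from its barrier at ωB97M-V/def2-TZVP; with nothing added the two barriers lie 3.0 kcal/mol apart; this step is one of the 96 steps counted.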